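In `C[C:1](=O)[N+:8](=[CH2:2])[CH-:4][C:5]#[CH:9]` the nitrogen N8 carries three carbon neighbours: the acetyl carbon C1, the methylene carbon C2 and the carbanion centre C4. N8 is drawn with a positive charge, C4 with a negative one. C4 in turn bears an ethynyl group, made of C5 and the terminal carbon C9.

What has to change to reach `C[C:1](=O)[CH:9]=[C:5]=[CH:4][N:8]=[CH2:2]`? The acetyl group leaves nitrogen and arrives at the alkyne terminus. C1-N8 breaks and C1-C9 forms. In the drawn structures C4-C5 rises to a double bond, and the triple bond C9-C5 is drawn as a double bond in the product, so that C4, C5 and C9 make up an allene. The formal charges are gone in the product, and N8 keeps its double bond to C2.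

Through what shape does the acetyl carbon travel? At the saddle point the reacting atoms C1, N8, C4, C5 and C9 form a ring of five atoms.

How high is this saddle point, and how does the number move when the same geometries are given to another level? A convention is needed before any energy is named: the level is B3LYP-D3(BJ)/def2-SVP in the gas phase and the energies are given in electronic energy, unless something else is named; a barrier is counted from the minimum at the reactant end of the path.

What do the three levels give for the climb? According to the calculation, the barrier in electronic energy above the minimum at the reactant end of the path in the gas phase, always with the saddle point and the minima on both sides as optimised at B3LYP-D3(BJ)/def2-SVP, comes to 32.9 kcal/mol at B3LYP-D3(BJ)/def2-SVP, 34.1 kcal/mol at B3LYP/def2-SVP and 34.3 kcal/mol at ωB97M-V/def2-TZVP.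

And what lies at the other end of the path? At the geometry's own level the calculation gives a reaction energy in electronic energy between the minima at the two ends of the path at B3LYP-D3(BJ)/def2-SVP in the gas phase that comes to -30.9 kcal/mol. With the dispersion term left out, the calculation gives a reaction energy in electronic energy between the minima at the two ends of the path at B3LYP/def2-SVP//B3LYP-D3(BJ)/def2-SVP in the gas phase that comes to -32.1 kcal/mol. The third level yields a reaction energy in electronic energy between the minima at the two ends of the path at ωB97M-V/def2-TZVP//B3LYP-D3(BJ)/def2-SVP in the gas phase that comes to -35.5 kcal/mol.

What is the part of the dispersion term in the barrier? The calculation finds that at B3LYP-D3(BJ)/def2-SVP, in electronic energy, the D3(BJ) dispersion term lowers the barrier, counted from the minimum at the reactant end of the path, by 1.2 kcal/mol.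

Which way does the remaining level move the barrier? Here the calculation finds that, set against B3LYP-D3(BJ)/def2-SVP, ωB97M-V/def2-TZVP//B3LYP-D3(BJ)/def2-SVP raises the barrier, counted from the minimum at the reactant end of the path, by 1.4 kcal/mol, both in electronic energy in the gas phase.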